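Which groups sit on or next to the reacting atoms? The structures as drawn show them: `CC(=O)/[CH:8]=[N+:1](/C)[O-:2].C[C:6]([N+](=O)[O-])=[CH2:4]>>CC(=O)[C@@H:8]1[N:1](C)[O:2][CH2:4][C@@:6]1(C)[N+](=O)[O-]`. As drawn, from left to right, this step is a 1,3-dipolar cycloaddition of a nitrone to an alkene.

What does the nitrone carry? Its three reacting atoms run C8, N1, O2. C8 bears one hydrogen and an acetyl group, whose carbonyl carbon is joined directly to C8. N1 bears a methyl group and a formal positive charge. O2, bonded to N1 alone, bears a formal negative charge. C8-N1 is drawn as a double bond.

What does the alkene carry? Its two reacting atoms are C4 and C6, joined by a double bond. C4 is a methylene end with two hydrogens and no other group. C6 bears both a methyl group and a nitro group, with the nitro nitrogen bonded straight to C6, so C6 has no hydrogen.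

Which bonds change between these atoms? Two bonds form. C8-C6 joins the carbon carrying the acetyl group to the carbon carrying the nitro group, and O2-C4 joins the oxygen to the methylene end. C8-N1 drops to a single bond, and C6-C4 drops to a single bond. At the saddle point the reacting atoms form a ring of five atoms, and the shape is endo, with the acetyl carbonyl group s-trans to the C8-N1 double bond.

What is new in the product? A five-membered ring now holds N1, O2, C4, C6 and C8. The formal charges on N1 and O2 are gone, while the nitro group keeps its own. C8 and C6 are both drawn as stereocentres.

On geometries from B3LYP-D3(BJ)/def2-SVP throughout: electronic energies in the gas phase, with barriers from the separated molecules. 4.1 kcal/mol at B3LYP-D3(BJ)/def2-SVP, 8.6 kcal/mol at ωB97M-V/def2-TZVP: this step's barrier moves by +4.5 kcal/mol between the two. The 299 steps of its class computed alike show +5.3 kcal/mol in the median for that change, eight of ten between +4.1 kcal/mol and +6.8 kcal/mol: this step lies inside that span. A next step of this class computed alike: its barrier at B3LYP-D3(BJ)/def2-SVP plus the class's median, give or take 1.5 kcal/mol, is what to expect at ωB97M-V/def2-TZVP: it held in eight of ten or more of these steps. For this step the sum is 9.4 kcal/mol and the barrier at ωB97M-V/def2-TZVP 8.6 kcal/mol: 0.8 kcal/mol apart, within the allowance; taken as it is, the barrier at B3LYP-D3(BJ)/def2-SVP misses that at ωB97M-V/def2-TZVP by 4.5 kcal/mol; this step is itself among the 299 steps counted.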